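The step is drawn as `c1cc(ccc1F)-c1cnc(c(N(C[CH:7]=[CH2:9])C(c2ccnc(c2)NC(=O)C2CC2)=O)[c:1]1)N>>c1(N)c2N(C[C@@H:7]([c:1]2c(cn1)-c1ccc(F)cc1)[CH2:9])C(=O)c1cc(ncc1)NC(C1CC1)=O`. C1 is a carbon of a pyridine ring and carries the unpaired electron. One of its ring neighbours bears the fluorophenyl group, and the other bears the amide nitrogen. That nitrogen also holds the allyl group, in which C7 and C9 are joined by a double bond in the reactant.

As drawn, the step is a five-membered ring closure by an aryl radical on an allyl group.

Which bonds change? C7-C1 forms, and C9-C7 becomes a single bond. In the product, C9 is a methylene end with the unpaired electron.

What barrier should this have, judged from the structures alone? The forecaster reasoned that an aryl radical is very reactive and that the new carbon-carbon bond is stronger than the pi bond lost. It expected a strongly exothermic step with an intrinsically small barrier. The forecaster judged the alkene unactivated and polar help modest. It reasoned that bringing C7 to C1 would cost some energy in the tether, and it expected a small free-energy penalty for freezing the tether's rotations. The forecaster expected an early transition state, with the forming C7-C1 bond long.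

How far apart are the reacting atoms at the saddle point? The computed structure shows C7-C1 measuring 2.32 Å in the transition structure, beside C9-C7 at 1.34 Å in the transition structure. The reactant shows C9-C7 measuring 1.33 Å at the reactant end, and the product shows C9-C7 measuring 1.48 Å in the path's last minimum and a C7-C1 distance of 1.52 Å at the product end of the path.

The blind forecast of 2.29 Å for C7-C1 in the transition state ended up 0.03 Å too short.

How high does the barrier lie? Here, energies are gas-phase free energy (low modes treated after Grimme, at 298 K and 1 atm), counted from the starting minimum. OrbMol v2 (a neural network potential) supplied the geometries and energies. The calculation arrives at a 2.4 kcal/mol barrier. The barrier rests on a single starting conformer.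

The blind guess of 7.0 kcal/mol for the barrier came out 4.6 kcal/mol too high.

And the step as a whole? For it, the calculation reports a reaction energy that comes to -33.2 kcal/mol from one end of the path to the other. The potential approximates ωB97M-V with def2-TZVPD.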